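The first thought of the forecaster on seeing `C[C:5]1(C)[C:2](=O)[CH:9]=[C:3]1c1ccccc1>>C[C:5](C)=[C:3](c1ccccc1)[CH:9]=[C:2]=O` went to C5, the ring carbon that carries two methyl groups. As drawn, from left to right, this step is an electrocyclic ring opening of a cyclobutenone to a vinylketene. The reactant as drawn is a four-membered ring with a phenyl group on it. Its carbonyl carbon is C2, C9 bears one hydrogen and is double-bonded to C3, C3 carries the phenyl ring, and C5 is joined to both C3 and C2. In the product as drawn this ring is open: C2-C5 breaks, C2-C9 rises to a double bond, C3-C5 rises to a double bond, and C9-C3 drops to a single bond. C2 keeps its oxygen and ends in the ketene unit.

The forecaster reasoned that the two methyl groups would stabilise the alkene character developing at C5. It expected them to lower the barrier relative to an unsubstituted ring. The phenyl group on C3 was thought to stay conjugated on both sides of the step. The forecaster judged that this group should neither strongly help nor hinder. Opening the four-membered ring was thought to be the main driving force. The forecaster argued that the opened product would pay for this with a weaker ketene carbonyl, a mistaken premise, since a ketene's C=O bond is shorter and stiffer than a ketone's. It concluded that the step should be close to thermoneutral or mildly uphill. A step of that kind should place the transition state neither very early nor very late, and the forecaster concluded that it would be central. From these arguments it guessed one figure for the barrier and one for the C2-C5 distance at the transition state.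

The calculation begins with the shape of the path. The path runs in one stage, and its saddle point has a single imaginary frequency of 484i cm-1. The bond that must break starts from a C2-C5 distance of 1.57 Å at the reactant end of the path. The optimised saddle point then has a C2-C5 distance of 2.11 Å at the transition state. The forecast of 2.15 Å for C2-C5 was 0.04 Å too long, which counts as a hit.

The next question is the height of the climb to this geometry. Unless something else is named, an energy here is an electronic energy at ωB97M-V/def2-TZVP on geometries from B3LYP-D3(BJ)/def2-SVP in the gas phase, and a barrier is counted from the reactant at its lowest located minimum. For this ring opening the climb comes out as a barrier of 31.2 kcal/mol in electronic energy above the reactant at its lowest located minimum at ωB97M-V/def2-TZVP//B3LYP-D3(BJ)/def2-SVP in the gas phase. The blind forecast of 30.0 kcal/mol for the barrier in electronic energy above the reactant at its lowest located minimum at ωB97M-V/def2-TZVP//B3LYP-D3(BJ)/def2-SVP in the gas phase was 1.2 kcal/mol too low, which counts as a hit. The step as a whole comes with a reaction energy of 3.8 kcal/mol in electronic energy between the separate, relaxed molecules of the two sides at ωB97M-V/def2-TZVP//B3LYP-D3(BJ)/def2-SVP in the gas phase.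

What remains is how far the electrons and the ring bonds have travelled at the saddle point. By bond order is meant the Wiberg bond order in the IAO basis, by charge the IAO charge, at B3LYP-D3(BJ)/def2-SVP. The two atoms of the breaking bond start with C2 with a charge of 0.37 e at the reactant end of the path and C5 with a charge of -0.01 e. At the saddle point they have C2 with a charge of 0.39 e at the transition state and C5 with a charge of -0.04 e. The same geometry carries C2-C5 with a bond order of 0.39, alongside C2-C9 with a bond order of 1.38. The other two bonds of the ring have C3-C5 with a bond order of 1.28 and C9-C3 with a bond order of 1.31. C2-C5 has made 60% of its change in bond order. As to the place of the saddle point on the path, the blind forecast that the transition state would be central holds: the transition state is central.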